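The bonds to be made in `C[C:7]#[N+:4][S-:2].CO[C:9]#[CH:1]>>CO[c:9]1[c:7](C)[n:4][s:2][cH:1]1` are C7-C9 and S2-C1. As drawn, from left to right, this step is a 1,3-dipolar cycloaddition of a nitrile sulfide to an alkyne. The nitrile sulfide `C[C:7]#[N+:4][S-:2]` is a chain of C7, N4 and S2: C7 carries a methyl group and a triple bond to N4, N4 bears the positive formal charge, and S2, at the open end, bears the negative one. The alkyne `[CH:1]#[C:9]OC` has two different ends on its triple bond C9-C1: C9 carries a methoxy group through its oxygen, and C1 carries a hydrogen. The product `CO[c:9]1[cH:1][s:2][n:4][c:7]1C` is a five-membered ring with no formal charge, in which the methyl-bearing C7 and the methoxy-bearing C9 are neighbours and C1 stands between C9 and S2. C7-N4 and C9-C1 are double bonds in a Kekulé drawing of it. The barriers told here are electronic energies, all at B3LYP-D3(BJ)/def2-SVP; nothing was optimised in a solvent model: the gas-phase geometries are kept, and the energy in such a model is computed on them as they are; barriers are heights above the separated molecules. This step has a barrier of 6.7 kcal/mol in the gas phase and one of 9.1 kcal/mol in a conductor-like polarizable continuum model of toluene, and the shift is +2.4 kcal/mol. Looking at all 413 counted steps of this class, this change of medium moves the barrier by +1.3 kcal/mol in the median; +1.0 kcal/mol to +2.0 kcal/mol covers eight of ten steps; this step is one of the counted; it lies above that span. Should a further step of the class come up, to get the barrier in the conductor-like model of toluene, add 1.3 kcal/mol to the one in the gas phase, the margin being 0.7 kcal/mol, the farthest that the span runs from its median; no error of a continuum model is in that margin, only the spread of the shift; more than half of the median shift is margin here (0.7 kcal/mol of 1.3 kcal/mol): the direction carries to a further step, the size much less so. Carried out on this step, the rule gives 6.7 kcal/mol plus 1.3 kcal/mol, that is 8.0 kcal/mol, while the conductor-like model of toluene gives 9.1 kcal/mol, and that leaves 1.1 kcal/mol, outside the margin; the barrier in the gas phase, left as it is, lies 2.4 kcal/mol from the value computed in the conductor-like model of toluene.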